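The bonds to make and to break are read off the drawing, atom label by atom label: `CO/[CH:6]=[CH:5]/[CH:2]=[CH2:1].N#C[C:9]#[CH:8]>>CO[C@H:6]1[CH:5]=[CH:2][CH2:1][CH:8]=[C:9]1C#N`. As drawn, from left to right, this step is a Diels-Alder reaction with an alkyne as the dienophile. Two bonds have to be made, C1-C8 and C6-C9, and each joins an end of the diene to a carbon of the alkyne. The diene, `[CH2:1]=[CH:2]/[CH:5]=[CH:6]/OC`, is a chain of four carbons, C1, C2, C5 and C6, with double bonds at C1-C2 and C5-C6 and a single bond at C2-C5 between them. C1 is a methylene end, and C6 carries one hydrogen and the methoxy group. The alkyne, `[CH:8]#[C:9]C#N`, has its triple bond between C8 and C9; C8 carries a hydrogen and C9 carries the cyano group. The product, `CO[C@H:6]1[CH:5]=[CH:2][CH2:1][CH:8]=[C:9]1C#N`, is one molecule built on a six-membered carbon ring. What is broken is the multiple-bond part alone: C1-C2 drops to a single bond, C5-C6 drops to a single bond, and C8-C9 goes from a triple to a double bond. C2-C5 rises to a double bond. C6 is a stereocentre in the product, drawn as one of its two mirror forms. One set of geometries, optimised at B3LYP-D3(BJ)/def2-SVP, serves both levels; reaction energies are differences between the separate, relaxed molecules of the two sides; the comparison is of electronic energies in the gas phase. For this step the calculation gives a reaction energy of -61.3 kcal/mol at B3LYP-D3(BJ)/def2-SVP and of -55.2 kcal/mol at B3LYP-D3(BJ)/def2-TZVP: a shift of +6.1 kcal/mol. Within the class, over 121 counted steps, the median shift is +5.7 kcal/mol and eight of ten fall between +4.9 kcal/mol and +8.3 kcal/mol; among those counted, this step lies inside that span. For a further step of this class, the class's rule gives its reaction energy at B3LYP-D3(BJ)/def2-TZVP as the one at B3LYP-D3(BJ)/def2-SVP plus 5.7 kcal/mol, allowing 2.6 kcal/mol (how far the span above reaches from its median); it is the shift's spread that the margin measures: how near either level comes to the true value is another matter. For this step the rule yields -61.3 kcal/mol plus 5.7 kcal/mol, that is -55.6 kcal/mol; the value computed at B3LYP-D3(BJ)/def2-TZVP is -55.2 kcal/mol; the difference, 0.4 kcal/mol, is inside the margin.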